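`C[C:2]#[N+:8][C-:5](C1OCCO1)[CH:4]=[CH2:1]`

The bonds to watch on the board are C2-C1, C4-C1 and C5-C4, in the step drawn as `C[C:2]#[N+:8][C-:5](C1OCCO1)[CH:4]=[CH2:1]>>C[C:2]1=[N:8][C:5](C2OCCO2)=[CH:4][CH2:1]1`. C2-C1 forms, and it is the one new bond of the step. C4-C1 drops to a single bond, C2-N8 drops from a triple to a double bond, and C5-C4 rises to a double bond. The chain C2, N8, C5, C4, C1 closes on itself, so a ring appears in the product `CC1=NC(C2OCCO2)=CC1`.

Now we change one thing. The reactant in that drawing, `[CH2:1]=[CH:4][C-:5]([N+:8]#[C:2]C)C1OCCO1`, carries the 1,3-dioxolan-2-yl group on C5, and its partner in this pair, `[CH2:1]=[CH:4][C-:5]([N+:8]#[C:2]C)OC`, carries a methoxy group on the same atom. C5 is itself a reacting atom, on C5-C4. C1 and C2 each stand two bonds away from C5, through C4 and through N8. How high is the barrier with each group? What charge sits on C1 and on C2 at the transition state? Where does each step end?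

Let us fix our convention for the energies: the level is ωB97M-V/def2-TZVP//B3LYP-D3(BJ)/def2-SVP in the gas phase and the energies are given in electronic energy, unless something else is named; a barrier is counted from the reactant at its lowest located minimum. Going across the pair in the calculation, from the methoxy member to the 1,3-dioxolan-2-yl member the barrier in electronic energy above the reactant at its lowest located minimum at ωB97M-V/def2-TZVP//B3LYP-D3(BJ)/def2-SVP in the gas phase goes up by 2.8 kcal/mol, from 7.8 kcal/mol to 10.6 kcal/mol. Beside it on the board stands a second computed pair, where the barrier in electronic energy above the reactant at its lowest located minimum at B3LYP-D3(BJ)/def2-SVP in the gas phase for the 1,3-dioxolan-2-yl member, 13.7 kcal/mol, is higher than that for the methoxy member, 10.1 kcal/mol.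

Now we look at each saddle point, and we need a word on our terms. For everything on charges, bond orders are Wiberg bond orders in the IAO basis and charges are IAO charges, at B3LYP-D3(BJ)/def2-SVP. On the position along the path, the transition state is early in both members. We take C2 as the atom to ask about: it is the carbon of the new bond that is joined to N8. What charge does it carry? In the optimised structures, the charge on C2 at the transition state of the 1,3-dioxolan-2-yl member, 0.07 e, is more positive than that at the transition state of the methoxy member, 0.01 e. The other end of C2-C1 is C1, the methylene end of the vinyl group. At that end, the charge on C1 at the transition state of the 1,3-dioxolan-2-yl member, -0.33 e, is more negative than that at the transition state of the methoxy member, -0.29 e. Going from each reactant to its ring, the calculation has it that the reaction energy in electronic energy between the separate, relaxed molecules of the two sides at ωB97M-V/def2-TZVP//B3LYP-D3(BJ)/def2-SVP in the gas phase for the methoxy member, -54.4 kcal/mol, is lower than that for the 1,3-dioxolan-2-yl member, -51.3 kcal/mol.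

Does the charge on C2 at the transition state go along with the barrier here?

In this pair the lower barrier in electronic energy above the reactant at its lowest located minimum at ωB97M-V/def2-TZVP//B3LYP-D3(BJ)/def2-SVP in the gas phase goes with the less positive charge on C2 at the transition state.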